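Let us begin with what the forecaster could see: the drawn structures, the bonds that change, the level, the medium and the question asked. It could see no number of the calculation, neither an energy nor a length.

We write the step on the board: `C[c:2]1[n:3][n:1][n:6](-c2ccc(Cl)cc2)[n:5]1>>C[C:2]#[N+:5][N-:6]c1ccc(Cl)cc1.[N:3]#[N:1]`. As drawn, from left to right, this step is a loss of dinitrogen from a 2,5-disubstituted tetrazole to a nitrile imine.

Let us read the drawing slowly. The drawn ring has five atoms, one carbon and four nitrogens. Walking round it we pass C2, N3, N1, N6 and N5, and then we are back at C2. The methyl group stands on C2 and the chlorophenyl group on N6. Two bonds break, C2-N3 and N6-N1. The atoms N3 and N1 leave as dinitrogen, and C2, N5 and N6 remain as the chain of the product, with the methyl group at one end and the chlorophenyl group at the other.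

What would somebody with only this drawing say about the height of the climb, the two stretched bonds and the look of the transition state? The forecaster reasoned that opening this ring would give up the ring's stabilisation and would end in a high-energy nitrile imine. It judged that this loss would outweigh the mild influence of the methyl and chlorophenyl groups. The height of the barrier was thought to come from that loss. The forecaster argued that such an uphill step should have a late transition state, with both breaking bonds stretched. For the lengths the forecaster argued that the carbon-nitrogen cleavage would build the strongest new bond in the product, so C2-N3 should be the more stretched of the pair. It expected N6-N1 to stretch a little less.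

Now we turn to the calculation. What follows is electronic energy at ωB97M-V/def2-TZVP on geometries from B3LYP-D3(BJ)/def2-SVP in the gas phase wherever nothing else is named, with each barrier counted from the minimum at the reactant end of the path.

How high is the climb out of the ring? The calculation gives a barrier in electronic energy above the minimum at the reactant end of the path at ωB97M-V/def2-TZVP//B3LYP-D3(BJ)/def2-SVP in the gas phase that comes to 46.3 kcal/mol. The blind forecast of 40.0 kcal/mol for the barrier in electronic energy above the minimum at the reactant end of the path at ωB97M-V/def2-TZVP//B3LYP-D3(BJ)/def2-SVP in the gas phase was 6.3 kcal/mol too low.

And the two ends of the path, set against each other? On the board we add a 19.8 kcal/mol reaction energy in electronic energy between the minima at the two ends of the path at ωB97M-V/def2-TZVP//B3LYP-D3(BJ)/def2-SVP in the gas phase.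

Next come the two bonds that break, and we take them one at a time, each from the reactant end of the path to the transition state. Start with the carbon-nitrogen bond, where we write C2-N3 measuring 1.36 Å at the reactant end of the path, and next C2-N3 measuring 1.78 Å at the transition state. The forecast of 2.10 Å for C2-N3 was 0.32 Å too long.

The nitrogen-nitrogen bond comes next on the board, with N6-N1 measuring 1.33 Å at the reactant end of the path, and then N6-N1 measuring 2.19 Å at the transition state. For this distance, the forecast of 1.95 Å for N6-N1 was 0.24 Å too short.

We turn now to the look of the transition state. By bond order is meant the Wiberg bond order in the IAO basis, by charge the IAO charge, at B3LYP-D3(BJ)/def2-SVP. The two breaking bonds stand at a C2-N3 bond order of 0.54 at the transition state and an N6-N1 bond order of 0.30. The atoms that remain joined carry a C2-N5 bond order of 1.91, and the departing pair carries an N1-N3 bond order of 2.52.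

Now the charges, each atom beside its own starting value. The atom with the chlorophenyl group shows a charge of 0.15 e on N6 at the reactant end of the path, and then a charge of -0.18 e on N6 at the transition state. On the departing pair we write a charge of -0.10 e on N1 at the reactant end of the path, and then a charge of -0.04 e on N1 at the transition state. Its partner has a charge of -0.21 e on N3 at the reactant end of the path, and then a charge of -0.05 e on N3 at the transition state.

How does the path itself run? The path has a single stage. Along the path N6-N1 changes before C2-N3. C2-N3 has made 60% of its change in bond order at the transition state, and N6-N1 has made 76% of its change in bond order. The two breaking bonds have made 68% of their change in bond order on average, and the blind forecast that the transition state would be late holds: the saddle point is late.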